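What is the barrier of the step `O=[N+]([O-])c1ccc([C@H:2]2[CH:1]=[C:6](C(F)(F)F)[O:8]2)cc1>>O=[N+]([O-])c1ccc(/[CH:2]=[CH:1]/[C:6](C(F)(F)F)=[O:8])cc1`, and which numbers can stand for one and the same saddle point?

The bond that has to break is O8-C2, and no bond between new partners has to form. In the drawn structures, O8-C6 rises to a double bond, C1-C2 rises to a double bond, and C6-C1 drops to a single bond. The reactant holds a four-membered ring. In it, C2 carries the nitrophenyl group and one hydrogen, C6 carries the trifluoromethyl group, and C1 and O8 link these two carbons. As drawn, from left to right, this step is a four-electron ring opening of a 2H-oxete.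

Two questions stay open before a barrier can be quoted. From which minimum is the climb counted? And how far does the figure move when the same structures are taken to other levels of theory?

What follows is electronic energy at ωB97M-V/def2-TZVP on geometries from B3LYP-D3(BJ)/def2-SVP in the gas phase wherever nothing else is named, with each barrier counted from the reactant at its lowest located minimum. The ring opening carries a 21.5 kcal/mol barrier at ωB97M-V/def2-TZVP//B3LYP-D3(BJ)/def2-SVP in the gas phase, in electronic energy, above the reactant at its lowest located minimum.

Now the starting point. The path through the saddle point has a minimum at its reactant end, and that minimum is a starting point of its own. The same saddle point also carries a 21.6 kcal/mol barrier at ωB97M-V/def2-TZVP//B3LYP-D3(BJ)/def2-SVP in the gas phase, in electronic energy, above the minimum at the reactant end of the path.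

Now the second question, the level of theory. One set of structures, the saddle point and the minima on both sides as optimised at B3LYP-D3(BJ)/def2-SVP, gives a barrier in electronic energy above the reactant at its lowest located minimum in the gas phase of 17.5 kcal/mol at B3LYP-D3(BJ)/def2-SVP, 23.7 kcal/mol at M06-2X/6-311+G(d,p), 25.0 kcal/mol at M06-2X/6-31G(d), 21.6 kcal/mol at PBE0-D3(BJ)/def2-SVP and 21.5 kcal/mol at ωB97M-V/def2-TZVP. Each of the other levels can then be set against the level that produced the geometries. In one comparison, going from B3LYP-D3(BJ)/def2-SVP to PBE0-D3(BJ)/def2-SVP//B3LYP-D3(BJ)/def2-SVP, in electronic energy in the gas phase, raises the barrier, counted from the reactant at its lowest located minimum, by 4.1 kcal/mol. In a second, going from B3LYP-D3(BJ)/def2-SVP to M06-2X/6-311+G(d,p)//B3LYP-D3(BJ)/def2-SVP, in electronic energy in the gas phase, raises the barrier, counted from the reactant at its lowest located minimum, by 6.2 kcal/mol. In a third, going from B3LYP-D3(BJ)/def2-SVP to M06-2X/6-31G(d)//B3LYP-D3(BJ)/def2-SVP, in electronic energy in the gas phase, raises the barrier, counted from the reactant at its lowest located minimum, by 7.5 kcal/mol.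

Where does the step lead? It leads to an open chain. In the product, C6 is a carbonyl carbon that holds the trifluoromethyl group, and the C1-C2 double bond connects it to the nitrophenyl group. The ring opening has a reaction energy of -26.6 kcal/mol at ωB97M-V/def2-TZVP//B3LYP-D3(BJ)/def2-SVP in the gas phase, in electronic energy, between the minima at the two ends of the path. The same step has a reaction energy of -32.2 kcal/mol at B3LYP-D3(BJ)/def2-SVP in the gas phase, in electronic energy, between the minima at the two ends of the path.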